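How high is the barrier in this step: `[CH:6](COc1[c:5][nH]c(n1)NC(=O)c1cc(ccc1Cl)C(NC(=O)C(C)(C)C)=O)=[CH2:1]>>C(c1ccc(c(C(Nc2[nH][c:5]3[C@@H:6](COc3n2)[CH2:1])=O)c1)Cl)(NC(C(C)(C)C)=O)=O`?

In kind, the step is a closure of a five-membered ring by an aryl radical at an allyl group.

Begin with the atoms. The five-membered ring holds two nitrogens, and its carbon C5 carries no hydrogen in the drawing: it holds the unpaired electron. Next to C5 stand the ring nitrogen that carries hydrogen and the ring carbon that carries the ether oxygen. On that oxygen hangs the allyl group, whose chain runs through a methylene group to C6 and on to C1. The long side chain with the chlorinated benzene ring stands on the carbon between the two nitrogens, which is no neighbour of C5.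

One bond forms, C6-C5, and no drawn bond breaks. C1-C6 becomes a single bond, and in the product C1 is a methylene end with the unpaired electron. The product carries a new five-membered ring, fused to the first and holding the ether oxygen.

How close have the two carbons come at the transition state, and how much has the double bond stretched? For the double bond, the reference is C1-C6 measuring 1.32 Å at the reactant end. The computation finds C6-C5 at 2.19 Å at the saddle point, beside C1-C6 measuring 1.35 Å at the saddle. The values for the finished ring are C6-C5 measuring 1.50 Å at the path's end and C1-C6 measuring 1.48 Å at the product end of the path.

Now the energies: the scale is gas-phase electronic energy, from the reactant-side minimum. The origin of energies and geometries is a neural network potential named OrbMol v2. The ring closure faces a 15.4 kcal/mol barrier. And where does the step finish? The calculation puts it at a -19.1 kcal/mol reaction energy, from start to end of the path. One initial conformer underlies the barrier. The potential approximates ωB97M-V with def2-TZVPD.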